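Which end of the substrate's alkene is closer to the furan at the saddle point?

The step as drawn, substrate plus furan: `c1(c(NC(c2c3ccccc3n(C(=O)/[CH:3]=[CH:7]/C(=O)O)c2)=O)ccc(OC)c1)OC.[cH:4]1[cH:6]o[cH:5][cH:2]1>>[C@@H:6]12[CH:4]=[CH:2][C@H:5](O2)[C@@H:3]([C@H:7]1C(=O)O)C(n1c2c(cccc2)c(c1)C(Nc1ccc(cc1OC)OC)=O)=O`

As drawn, the step is a Diels-Alder reaction.

Reading the structures: two bonds form, C3-C5 and C7-C6. C3-C7 turns into a single bond, C5-C2 and C4-C6 drop to single bonds, and C2-C4 rises to a double bond. In the product the furan oxygen bridges C5 and C6.

Now the neighbours. C5 and C6 are the two furan carbons bonded to the oxygen, and each carries one hydrogen, so the furan offers two like ends. The alkene ends differ: C3 carries the carbonyl joined to the indole nitrogen, and C7 carries the carboxylic acid group. The anilide and its two methoxy groups stand on none of the reacting atoms.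

Things to settle: do the two new bonds come out equal at the transition state? How far have the old ring bonds and the alkene bond changed there? Which partner gives up charge? How large is the barrier?

A note on terms: GFN2-xTB gave charges and Wiberg bond orders. The source of structures and energies is the neural network potential OrbMol v2. The potential approximates ωB97M-V with def2-TZVPD. A small network trained on similar steps at the potential's target DFT level corrected geometries and energies alike.

On the lengths, C3-C5 at the saddle point, 2.14 Å, is longer than C7-C6, 2.08 Å. The two new bonds show a C3-C5 bond order of 0.35 in the transition state and a C7-C6 bond order of 0.37. The old alkene bond has a C3-C7 bond order of 1.40. The furan ring carries a C5-C2 bond order of 1.30, a C2-C4 bond order of 1.57 and a C4-C6 bond order of 1.28.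

And the flow of charge between the partners? In the calculation, the furan has given up electron density at the saddle point, and the substrate has taken up electron density at the transition state.

Now the energies.

For everything here, gas-phase electronic energy is meant, counted from the partners' complex.

How high is the step? The computation yields an activation barrier of 21.7 kcal/mol. The start is one located arrangement of the partners, in one conformer, which need not be the lowest.

And on the product side? The step comes out with a -7.1 kcal/mol reaction energy from the first minimum to the last.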